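`C[C:3](=O)[O:4]/[C:2](C)=[N:7]/c1ccc(C#N)cc1>>C[C:3](=O)[N:7](c1ccc(C#N)cc1)[C:2](C)=[O:4]`

`COC/[N:7]=[C:2](\C)[O:4][C:3](C)=O>>COC[N:7]([C:2](C)=[O:4])[C:3](C)=O`

As drawn, from left to right, either reaction is a Mumm rearrangement.

The single change between the two structures is the group on N7: a para-substituted benzene ring bearing a cyano group in the 4-cyanophenyl member, and a methylene carbon bearing a methoxy group in the methoxymethyl member. Each reactant is an isoimide. Its central carbon, C2, carries a methyl group, a double bond to N7 and a single bond to O4, and O4 is also bonded to C3, the carbonyl carbon of an acetyl group. The same bonds change in both members. The new bond N7-C3 forms and O4-C3 breaks, so the acetyl group passes from O4 to N7 across the chain O4, C2, N7. In the same step, C2-O4 rises to a double bond and C2-N7 drops to a single bond. The varied group stands directly on N7, an atom of the new bond, and its own bonds stay unchanged as drawn. Each product is an imide: N7 bears two acetyl groups, one with C3 as its carbonyl carbon and the other with C2, and it keeps the varied group as its third substituent.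

All barriers here come from one level, B3LYP-D3(BJ)/def2-SVP, in the gas phase; a gap is called only where it is larger than 1.0 kcal/mol; each structure is optimised at B3LYP-D3(BJ)/def2-SVP, and the harmonic frequencies are computed on it at the same level; the two barriers have the same kind of zero: the reactant at its lowest located minimum; 298.15 K and 1 atm, ideal gas, are the conditions of the free energies. In electronic energy the barrier is 18.3 kcal/mol for the 4-cyanophenyl member and 16.4 kcal/mol for the methoxymethyl member; the methoxymethyl member's is the lower by 1.9 kcal/mol. For the 4-cyanophenyl member the barrier in free energy is 19.1 kcal/mol, for the methoxymethyl member it is 17.1 kcal/mol; between the two lies a gap of 2.0 kcal/mol, the methoxymethyl member being the lower. Going from electronic energy to free energy, the barrier of the 4-cyanophenyl member moves by +0.8 kcal/mol, that of the methoxymethyl member by +0.7 kcal/mol; the gap, the methoxymethyl member's barrier less the 4-cyanophenyl member's, goes from -1.9 kcal/mol to -2.0 kcal/mol: a move of 0.1 kcal/mol. Among 136 counted pairs that 109 reactions of the class form, 0.2 kcal/mol is the median size of a barrier's move and 0.3 kcal/mol that of a gap's; eight of ten gaps move by 0.6 kcal/mol or less; counted over the 70 pairs whose gap is called in electronic energy: the same order in free energy in 66, the other order in none, too close to call in 4; this pair is among those counted. If a further pair of this class is in question, what the gap is in electronic energy serves as the estimate in free energy, and eight of ten stay within 0.6 kcal/mol of that; the barriers themselves move no further in this class: 0.2 kcal/mol in the median against 0.3 kcal/mol; these numbers leave aside how near the harmonic treatment comes to the truth. Worked on this pair: a move of 0.1 kcal/mol, within the allowance of 0.6 kcal/mol; the pair's order holds: the methoxymethyl member has the lower barrier in electronic energy and in free energy.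

How often such an estimate holds was counted on some computed cases of the class; for further cases it may hold less often.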